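`CC(C)(C)[CH:2]=[C:1]=O.CC(Cl)=[C:3]=[O:5]`

Start with what sits where. C2 is the terminal carbon of the first ketene and carries a tert-butyl group; C1 is that ketene's central carbon, bonded to C2 and to its own oxygen. In the second ketene C3 is the central carbon and O5 is its oxygen. Next to C3 stands a carbon that carries a chlorine and a methyl group. The whole step as drawn:

`CC(C)(C)[CH:2]=[C:1]=O.CC(Cl)=[C:3]=[O:5]>>C/C(Cl)=[C:3]1\[C@@H:2](C(C)(C)C)[C:1](=O)[O:5]1`

The step drawn here, read from left to right, is a [2+2] cycloaddition of two ketenes to a 4-alkylidene beta-lactone (the diketene type).

Reading the drawing: two bonds form, C2-C3 and C1-O5. C2-C1 drops to a single bond, and C3-O5 drops to a single bond. C1 keeps its other oxygen as a carbonyl group. C3 keeps its double bond to the carbon with the chlorine and the methyl group, and that double bond ends up outside the ring. The drawn product has a four-membered ring of three carbons and one oxygen.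

What should happen, going by the structures? The forecaster reasoned that the chlorine next to C3 would make C3 the most electrophilic site of the pair, and that C2 would be the most nucleophilic one. It reasoned that the union of these two sites should therefore come first. The forecaster pictured negative charge flowing onto O5 and positive character building on C1 during that union. O5 would then swing in and capture C1. The forecaster concluded that the path would run through a single transition state in two distinct stages, with the carbon-oxygen contact still long during the first stage. The tert-butyl group on C2 should add to the cost of the first stage, and the chlorine should take away from it. The forecaster assumed that these two effects would roughly offset. It thought that closing the four-membered ring would add to the barrier, and it guessed a value for that barrier. The forecaster expected a central transition state, with the change in C2-C3 ahead of the change in C1-O5 at that point.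

Two questions to keep in mind on the way: how high is the climb, and where does the saddle point sit?

Now the calculation. The level is B3LYP-D3(BJ)/def2-SVP in the gas phase and the energies are given in electronic energy, unless something else is named; a barrier is counted from the complex of the two partners. Bond orders are Wiberg bond orders in the IAO basis and charges are IAO charges.

How high is the saddle point? The calculation finds a barrier of 25.9 kcal/mol in electronic energy above the complex of the two partners at B3LYP-D3(BJ)/def2-SVP in the gas phase. Right beside it stands a barrier of 24.6 kcal/mol in electronic energy above the complex of the two partners at ωB97M-V/def2-TZVP//B3LYP-D3(BJ)/def2-SVP in the gas phase. On the height, the blind forecast of 24.0 kcal/mol for the barrier in electronic energy above the complex of the two partners at B3LYP-D3(BJ)/def2-SVP in the gas phase lies 1.9 kcal/mol under the calculated value and counts as a hit.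

Where on the path does it lie? The transition state comes at 43% of the stretch of the path in which the bonds change. The blind forecast that the transition state would be central does not hold: judged by how far the bond changes have come, the transition state is early.

What to look at next is the length and bond order of the two new contacts, a short step beyond the saddle point. 50% into the stretch of the path in which the bonds change, the electronic energy at B3LYP-D3(BJ)/def2-SVP in the gas phase stands at 24.6 kcal/mol above the complex of the two partners; C2-C3 is 1.85 Å long (bond order 0.60), C1-O5 is 2.10 Å long (0.27).

Do the two new bonds change at once or one behind the other? Take each bond on its own. C2-C3 reaches half of its change at 45% of the stretch of the path in which the bonds change, and C1-O5 reaches half of its change at 64% of that stretch. Turning to the sequence: the blind forecast that C2-C3 would change before C1-O5 along the path holds: along the path C1-O5 lags behind C2-C3. As for the shape of the whole path, the forecast that the path would run in two stages does not hold: the path runs in one stage.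

The final point worth noting carries the same two contacts, with all four ring atoms in view. 99% into the stretch of the path in which the bonds change, the electronic energy at B3LYP-D3(BJ)/def2-SVP in the gas phase stands at 9.2 kcal/mol below the complex of the two partners; C2-C3 is 1.55 Å long (bond order 0.95), C1-O5 is 1.42 Å long (0.93). At 99% of that stretch the path is not yet at its end: the energy there lies 20.9 kcal/mol above the minimum at the product end of the path. The calculation closes the step with a -30.1 kcal/mol reaction energy in electronic energy between the minima at the two ends of the path at B3LYP-D3(BJ)/def2-SVP in the gas phase.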